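`COC(=O)C[C:2](CC(=O)OC)=[CH:6][CH2:7][N:3]=[N+:8]=[N-:4]`

Which bonds change from one side of this step to the other, and where does the step stand in its class? The azide group sits on C7, a methylene carbon bonded to the alkene carbon C6, and the other alkene carbon, C2, bears two arms, each a methylene group joined to a methyl ester. In each arm the methylene carbon stands between C2 and the ester carbonyl carbon. The step as drawn is `COC(=O)C[C:2](CC(=O)OC)=[CH:6][CH2:7][N:3]=[N+:8]=[N-:4]>>COC(=O)C[C:2](CC(=O)OC)([CH:6]=[CH2:7])[N:4]=[N+:8]=[N-:3]`. As drawn, from left to right, this step is a [3,3]-sigmatropic shift of an allylic azide (Winstein rearrangement).

The reactant is an open-chain diester whose double bond joins C6, which carries one hydrogen, to C2, which carries none. Its azide chain runs from N3, bonded to C7, through N8, with the formal positive charge, to the terminal N4, with the formal negative charge. The product is also an open-chain diester, with the azide group on C2 and a terminal vinyl group made up of C6 and C7. On the product side N4-C2 is the new bond, and N3-C7 is gone. N3 is now the terminal nitrogen and bears the formal negative charge. C6-C2 drops to a single bond, and C7-C6 rises to a double bond. C2 in the product carries no hydrogen; its four neighbours are N4, C6 and the methylene carbons of the two arms. C7 in the product is the terminal alkene carbon, with two hydrogens.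

The comparison is of electronic energies in the gas phase; the geometries come from B3LYP-D3(BJ)/def2-SVP and stay the same at both levels; a reaction energy is the difference between the reactant and the product, each at its lowest located minimum. At B3LYP-D3(BJ)/def2-SVP this step's reaction energy is 2.2 kcal/mol; at ωB97M-V/def2-TZVP it is 0.5 kcal/mol; the shift is -1.7 kcal/mol. Over 108 counted steps of this class, the shift has its median at -1.6 kcal/mol; -2.5 kcal/mol to -0.5 kcal/mol holds eight of ten; among those counted, this step lies inside that span. For a further step of this class, take 1.6 kcal/mol off its reaction energy at B3LYP-D3(BJ)/def2-SVP to estimate the one at ωB97M-V/def2-TZVP; the margin is 1.1 kcal/mol, that span's farthest reach from its median; the margin tells how well the one level can stand in for the other in this class, not how accurate either is. Applied to this step, the rule turns 2.2 kcal/mol into 0.6 kcal/mol (less 1.6 kcal/mol); the value computed at ωB97M-V/def2-TZVP is 0.5 kcal/mol; 0.1 kcal/mol apart, inside the margin.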